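Study notes on one step, starting at the reactant end. The reactant `CCC[C:2]1([Se@@:5](C)=[O:6])CC[CH2:7]1` is a four-membered carbon ring. C2 carries a propyl chain and the selenium atom Se5, and Se5 carries a methyl group and O6, drawn with a double bond. C7 is the ring carbon next to C2 and carries H7. The whole step, with labels on the reacting atoms: `CCC[C:2]1([Se@@:5](C)=[O:6])CC[CH2:7]1>>CCC[C:2]1=[CH:7]CC1.C[Se:5][OH:6]`.

The step drawn here, read from left to right, is a selenoxide syn elimination.

Three bonds as drawn: H7-O6 forms, H7-C7 breaks and C2-Se5 breaks. C7-C2 rises to a double bond, and Se5-O6 drops to a single bond. On the right stand `CCC[C:2]1=[CH:7]CC1`, where the ring keeps its four atoms, and `C[Se:5][OH:6]`, where O6 carries the former H7 and Se5 is still bonded to its methyl group. So the oxygen on selenium picks up the hydrogen from C7, and selenium leaves C2. The two remaining ring carbons, the propyl chain on C2 and the methyl group on Se5 stay as drawn on both sides, and none of their bonds forms or breaks. What I want from the path is how the energy and these bonds run from one end to the other.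

Two conventions for everything below. The setting, unless another is named: electronic energy, B3LYP-D3(BJ)/def2-SVP, the gas phase, with a barrier measured from the minimum at the reactant end of the path. Also, by bond order is meant the Wiberg bond order in the IAO basis.

Eyes on the distance from H7 to O6, on H7-C7 and on C2-Se5. Once 25% of the stretch of the path in which the bonds change lies behind, the electronic energy at B3LYP-D3(BJ)/def2-SVP in the gas phase has come to 9.0 kcal/mol above the minimum at the reactant end of the path; H7-O6 measures 1.85 Å (bond order 0.08), H7-C7 measures 1.11 Å (0.86), C2-Se5 measures 2.35 Å (0.66).

Where does the transition state lie on the path? The transition state comes at 59% of the stretch of the path in which the bonds change. And what do the three bonds look like at that very point? Once 59% of the stretch of the path in which the bonds change lies behind, the electronic energy at B3LYP-D3(BJ)/def2-SVP in the gas phase has come to 18.8 kcal/mol above the minimum at the reactant end of the path; H7-O6 measures 1.31 Å (bond order 0.38), H7-C7 measures 1.30 Å (0.51), C2-Se5 measures 2.59 Å (0.38). How far have the bond changes come there on average? Judged by how far the bond changes have come at the transition state, 49% on average (under 40% early, over 60% late), the transition state is central; the per cent of the stretch says where it lies on the way, which is another measure. How high is the barrier? The calculation gives an 18.8 kcal/mol barrier at B3LYP-D3(BJ)/def2-SVP in the gas phase, in electronic energy, above the minimum at the reactant end of the path. Alongside it stands a 26.7 kcal/mol barrier at ωB97M-V/def2-TZVP//B3LYP-D3(BJ)/def2-SVP in the gas phase, in electronic energy, above the minimum at the reactant end of the path.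

H7 passes from C7 to O6 in this step. Do H7-C7 and H7-O6 change together or one after the other? Along the path H7-C7 and H7-O6 change together. Which of these two bonds has come further at the transition state? H7-C7 and H7-O6 are about equally far along at the transition state. And where does each of the three drawn bonds reach the midpoint of its change? H7-O6 reaches half of its change at 60% of the stretch of the path in which the bonds change; H7-C7 reaches half of its change at 59% of that stretch; C2-Se5 reaches half of its change at 58% of that stretch. Along the path the bonds change in one stage.

Back to H7-O6, H7-C7 and C2-Se5 once more. Once 74% of the stretch of the path in which the bonds change lies behind, the electronic energy at B3LYP-D3(BJ)/def2-SVP in the gas phase has come to 10.7 kcal/mol above the minimum at the reactant end of the path; H7-O6 measures 1.01 Å (bond order 0.72), H7-C7 measures 1.68 Å (0.14), C2-Se5 measures 2.66 Å (0.17).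

The point at 74% of that stretch is not the path's end: its energy stands 16.4 kcal/mol above the minimum at the product end of the path. The step comes to a reaction energy of -5.7 kcal/mol at B3LYP-D3(BJ)/def2-SVP in the gas phase, in electronic energy, between the minima at the two ends of the path.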